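`[CH:6]#[CH:7].Clc1cccc(O[BH:8]Oc2cccc(Cl)c2)c1`

Boron B8 carries H8 and two aryloxy groups, while C6 and C7 each carry one hydrogen of their own beside the triple bond between them: `[CH:6]#[CH:7].Clc1cccc(O[BH:8]Oc2cccc(Cl)c2)c1>>Clc1cccc(O[B:8](Oc2cccc(Cl)c2)[CH:6]=[CH2:7])c1`. As drawn, from left to right, this step is a hydroboration of an alkyne by a free monomeric borane, boron and hydrogen adding to one side over four centres.

The alkyne is ethyne, nothing but two carbons and two hydrogens. Its two ends are identical in the drawing, and the labels alone tell C6 from C7. The borane has three bonds at B8: one to H8 and one to each of two oxygens. Boron has no bond to carbon in this molecule. Each oxygen leads on to a benzene ring, and each ring has a chlorine in the meta position relative to that oxygen, which makes the two aryloxy groups identical.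

Two bonds form and one breaks. C6-B8 forms, joining boron to one alkyne carbon. C7-H8 forms, placing the hydrogen from boron on the other alkyne carbon. B8-H8 breaks. C6-C7 drops from a triple bond to a double bond. New in `[CH2:7]=[CH:6][B:8](Oc1cccc(Cl)c1)Oc1cccc(Cl)c1` is a vinyl group on boron: C6 now bears B8 and its own hydrogen, and C7 is a methylene end that bears the former H8 and its own hydrogen.

Gas phase, electronic energies, barriers from the separated molecules; the geometries come from B3LYP-D3(BJ)/def2-SVP. The barrier of this step: 21.1 kcal/mol at B3LYP-D3(BJ)/def2-SVP; 24.2 kcal/mol at ωB97M-V/def2-TZVP; the move, +3.1 kcal/mol. For that change the class's median is +2.0 kcal/mol over 126 steps computed alike; eight of ten lie between +1.1 kcal/mol and +3.4 kcal/mol; this step lies inside that span. For a next step computed alike expect the barrier at ωB97M-V/def2-TZVP within 1.4 kcal/mol of its barrier at B3LYP-D3(BJ)/def2-SVP plus the class's median: eight of ten or more of the steps counted came within the allowance. Taken as it is, this step's barrier at B3LYP-D3(BJ)/def2-SVP misses the one at ωB97M-V/def2-TZVP by 3.1 kcal/mol; with the median added the sum reads 23.1 kcal/mol and misses by 1.1 kcal/mol: within the allowance. This step is one of the 126 steps counted.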